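Let us put on the board what the forecaster could see: the two drawn reactants, the drawn product, the list of bonds that change, and the level and medium asked for. What it could not see is any computed energy, length or bond order. The whole step reads `CCC(=O)[N-:1][N+:7](C)=[CH2:2].[CH:3]#[CH:6]>>CCC(=O)[N:1]1[N:7](C)[CH2:2][CH:3]=[CH:6]1`. To fix names, partner A is `[CH2:2]=[N+:7](C)[N-:1]C(=O)CC`, which bears N1, C2 and N7, and partner B is `[CH:3]#[CH:6]`, which bears C3 and C6. Reading the drawings, N1 carries the formal negative charge and the propanoyl group, N7 carries the formal positive charge and a methyl group, and C2 is a methylene end. C2-C3 forms and N1-C6 forms, so a five-membered ring closes in `CCC(=O)N1C=CCN1C`.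

Now the forecast. The forecaster reasoned that both new bonds would form in a single transition state. It reasoned that the propanoyl group would pull lone-pair density away from N1, and so mistook N1, which is in fact the nucleophilic end of this azomethine imine, for the weaker nucleophile of the two termini. From this the forecaster expected the bond at C2 to be the shorter of the two forming bonds at the saddle point, and it expected the bond at N1 to be the longer. The forecaster thought that the alkyne, having no activating group, would offer no strong match with its partner, so that the barrier should fall in a middle range. On position, the forecaster argued that the alkyne would only have begun to bend while the other molecule would already have given up part of its conjugation, and it concluded that the transition state should be central.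

We turn to the calculation, geometry before energy. On the carbon-carbon side, the optimised saddle point has a C2-C3 distance of 2.28 Å at the transition state. The forecast of 2.20 Å for C2-C3 came out 0.08 Å too short, which counts as a hit. On the nitrogen side we find an N1-C6 distance of 2.30 Å. For this second contact, the forecast of 2.35 Å for N1-C6 came out 0.05 Å too long, which counts as a hit. For scale, the finished ring shows a C2-C3 distance of 1.51 Å at the product end of the path and an N1-C6 distance of 1.40 Å.

Next we ask what it costs to get there. A word on convention: barriers are counted from the separated molecules; unless something else is named they are given in electronic energy, in the gas phase, at ωB97M-V/def2-TZVP//B3LYP-D3(BJ)/def2-SVP. The two molecules must be bent into shape, and at the saddle point the 12.4 kcal/mol of electronic energy to distort partner A, the 6.9 kcal/mol of electronic energy to distort partner B and the electronic interaction energy of -11.5 kcal/mol between them add up to the barrier of 7.8 kcal/mol in electronic energy above the separated molecules at B3LYP-D3(BJ)/def2-SVP in the gas phase. Across the functionals that were tried, the barrier in electronic energy above the separated molecules in the gas phase, always with the saddle point and the minima on both sides as optimised at B3LYP-D3(BJ)/def2-SVP, comes to 7.8 kcal/mol at B3LYP-D3(BJ)/def2-SVP, 7.0 kcal/mol at B3LYP-D3(BJ)/6-31G(d), 8.7 kcal/mol at PBE0-D3(BJ)/def2-TZVP, 12.1 kcal/mol at ωB97X-D/6-311+G(d,p) and 12.3 kcal/mol at ωB97M-V/def2-TZVP. The value we want to weigh is a barrier of 12.3 kcal/mol in electronic energy above the separated molecules at ωB97M-V/def2-TZVP//B3LYP-D3(BJ)/def2-SVP in the gas phase. The blind forecast of 18.0 kcal/mol for the barrier in electronic energy above the separated molecules at ωB97M-V/def2-TZVP//B3LYP-D3(BJ)/def2-SVP in the gas phase came out 5.7 kcal/mol too high. Beyond the saddle point, the ring closure comes with a reaction energy of -64.7 kcal/mol in electronic energy between the separate, relaxed molecules of the two sides at ωB97M-V/def2-TZVP//B3LYP-D3(BJ)/def2-SVP in the gas phase.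

What remains is how far along the path the saddle point sits. For that we need bond orders, and by bond order is meant the Wiberg bond order in the IAO basis, by charge the IAO charge, at B3LYP-D3(BJ)/def2-SVP. For the carbon-carbon contact, C2-C3 has covered 28% of the way to its product bond order at the transition state. For the nitrogen-carbon contact, N1-C6 has covered 20% of the way to its product bond order. Averaging is done for us: on average the two forming bonds stand at 24% of their change in bond order. For the other two bonds on our list we write down a C2-N7 bond order of 1.45 and a C3-C6 bond order of 2.63. As to where that places the saddle point, the blind forecast that the transition state would be central does not hold: the saddle point is early.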